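This case opens with a forecaster who had the drawn structures, the bonds that change, the level of theory, the medium and the question; no number of the calculation reached it, neither an energy nor a length nor a charge. It could see which atoms are joined and which groups sit where, and it could see nothing of the path itself. The reaction is drawn as `[BH3-:8][NH3+:1].COC[C:3](c1ccc(C#N)cc1)=[O:2]>>[BH2:8][NH2:1].COC[C@H:3](c1ccc(C#N)cc1)[OH:2]`. The step drawn here, read from left to right, is a transfer of two hydrogens from an amine borane to a carbonyl group. Partner A is `[BH3-:8][NH3+:1]`, which bears N1, H1, H8 and B8, and partner B is `COC[C:3](=[O:2])c1ccc(C#N)cc1`, which bears O2 and C3.

The drawing fixes the bookkeeping. H8 leaves B8 for C3, and H1 leaves N1 for O2. The bonds H8-C3 and H1-O2 form, while B8-H8 and H1-N1 break, and C3-O2 drops to a single bond. Besides O2, C3 carries a methoxymethyl group and an aryl ring with a cyano group in the para position. Two questions remain open on the drawing alone: how high the top of the path lies, and how far each changing bond has come there.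

The forecaster reasoned that the ring with its cyano group would pull electron density out of the carbonyl and would make C3 easier for H8 to reach. The forecaster judged that the methoxymethyl group would help slightly as well. The forecaster assumed that conjugation between ring and carbonyl would be partly lost at a small cost. It still concluded that the net effect of the substituents would be activating. It expected the barrier to sit somewhat below that of an unactivated ketone. For the geometry, the forecaster reasoned that the transfer of H8 should lead because B8-H8 would be weak and polarizable and C3 would draw H8 in. The forecaster expected H8-C3 to be partly formed at the saddle point. The forecaster reasoned that the transfer of H1 should lag because H1-N1 would be strong and O2 would become basic only once H8 had started to arrive. It expected H1-N1 to be stretched modestly. The forecaster concluded that the transition state would sit central overall, with one transfer partly done and the other barely begun.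

The calculation comes next. Throughout, energies are given in electronic energy at M06-2X/def2-TZVP//B3LYP-D3(BJ)/def2-SVP in the gas phase, unless something else is named, and a barrier is counted from the separated molecules. The path has a single stage, and its saddle point has a single imaginary frequency of 717i cm-1. Across the step as a whole the calculation has a -25.2 kcal/mol reaction energy in electronic energy between the separate, relaxed molecules of the two sides at M06-2X/def2-TZVP//B3LYP-D3(BJ)/def2-SVP in the gas phase. For the height of the saddle point it gives a barrier in electronic energy above the separated molecules at M06-2X/def2-TZVP//B3LYP-D3(BJ)/def2-SVP in the gas phase that comes to 3.5 kcal/mol. The blind forecast of 24.0 kcal/mol for the barrier in electronic energy above the separated molecules at M06-2X/def2-TZVP//B3LYP-D3(BJ)/def2-SVP in the gas phase came out 20.5 kcal/mol too high.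

Between the frontier orbitals of the two molecules, the gap from the HOMO of partner A to the LUMO of partner B at B3LYP-D3(BJ)/def2-SVP, 4.8 eV, is smaller than the gap from the HOMO of partner B to the LUMO of partner A at B3LYP-D3(BJ)/def2-SVP, 7.6 eV. The bond orders are of Wiberg's kind, in the IAO basis and the charges are IAO charges, at B3LYP-D3(BJ)/def2-SVP. Charge moves between the molecules on the way up: partner A has given up 0.28 e of charge at the transition state, and partner B has taken up 0.28 e of charge at the transition state. Boron carries -0.36 e on B8 at the reactant end of the path and then -0.17 e on B8 at the transition state. The carbonyl oxygen carries -0.42 e on O2 at the reactant end of the path and then -0.55 e on O2 at the transition state.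

The two moving hydrogens can now be followed one at a time. On the boron side the distance runs from B8-H8 at 1.23 Å at the reactant end of the path to B8-H8 at 1.35 Å at the transition state. On the carbon side the optimised structure has H8-C3 at 1.42 Å. The forecast of 1.55 Å for H8-C3 came out 0.13 Å too long. The nitrogen side runs from H1-N1 at 1.03 Å at the reactant end of the path to H1-N1 at 1.14 Å at the transition state. The forecast of 1.12 Å for H1-N1 came out 0.02 Å too short, which counts as a hit. The oxygen side runs from H1-O2 at 1.38 Å to H1-O2 at 0.97 Å at the product end of the path. The imaginary mode itself distributes the motion among these bonds: of the stretching of the four forming and breaking bonds in the imaginary mode, H8-C3 makes up 47%, and of the stretching of the four forming and breaking bonds in the imaginary mode, H1-O2 makes up 24%.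

The remaining question is how far each bond has come. In the heavy-atom framework the saddle point shows a bond order of 1.36 for C3-O2 at the transition state and a bond order of 0.90 for B8-N1. On the carbon and boron sides, H8-C3 has made 42% of its change in bond order, and B8-H8 has made 46% of its change in bond order. On the oxygen and nitrogen sides, H1-O2 has made 27% of its change in bond order, and H1-N1 has made 27% of its change in bond order. The four forming and breaking bonds have made 35% of their change in bond order on average. The blind forecast that the transition state would be central does not hold: this is an early transition state.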